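Question: how far along its path does the saddle point of the following step lie, how does that go with the reaction energy, and does this step go with its class?

The reaction as drawn is `FC(F)(F)[C:2]#[N+:9][O-:3].C1C[C:7](=[O:6])C1>>FC(F)(F)[C:2]1=[N:9][O:3][C:7]2(CCC2)[O:6]1`. The two reactants are the nitrile oxide `[O-:3][N+:9]#[C:2]C(F)(F)F` and the ketone cyclobutanone `[O:6]=[C:7]1CCC1`. C2 carries the trifluoromethyl group as its only substituent, and a triple bond joins it to N9. N9 bears a formal positive charge and is bonded to O3, which bears a formal negative charge and is the terminal atom of the chain C2, N9, O3. C7 is the carbonyl carbon of the ketone, double-bonded to O6. It stands in a four-membered ring of carbons, and two ring methylene groups sit next to it, joined to each other through a third methylene. Neither C2 nor C7 carries a hydrogen.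

As drawn, from left to right, this step is a 1,3-dipolar cycloaddition of a nitrile oxide to a carbonyl group.

Two bonds form between the two molecules. C2-O6 joins the nitrile carbon to the carbonyl oxygen, and O3-C7 joins the oxide oxygen to the carbonyl carbon. These new bonds link the two ends of the chain C2, N9, O3 to the two atoms of the carbonyl group. O6-C7 drops to a single bond. C2-N9 is drawn as a triple bond in the nitrile oxide and as a double bond in the product. The product `FC(F)(F)[C:2]1=[N:9][O:3][C:7]2(CCC2)[O:6]1` is drawn with no formal charge on any atom, N9 and O3 included. Its new ring runs through C2, N9, O3, C7 and O6 and has five members. C7 now carries the two oxygens O3 and O6 and still stands in the four-membered ring of carbons, which makes it the spiro atom shared by the two rings. C2 keeps the trifluoromethyl group and now has O6 as a neighbour as well as N9. Every atom of both reactants stays in the product. At the saddle point the reacting atoms form a ring of five atoms.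

At B3LYP-D3(BJ)/def2-SVP in the gas phase: electronic energies, counted from the complex of the two partners; a bond's progress is the share made of its change in Wiberg bond order between the path's two ends. This step's barrier is 19.8 kcal/mol and its reaction energy -26.5 kcal/mol. At the saddle point C2-O6 measures 1.89 Å (bond order 0.35) and O3-C7 measures 2.27 Å (bond order 0.24). On the mean the two forming bonds have come 29% of their way at the saddle point; the 72 steps of its class computed alike show a median of 30%, eight of ten between 27% and 31%: this step lies inside that span. Up to a reaction energy of -27.9 kcal/mol, their median, these steps make up the more downhill half, with saddle points at a median of 29%; the other half at 30%: within a point of each other: in this class the two halves do not part; this step is of the less downhill half. Beside two other classes computed alike, from the most downhill on, each with its median reaction energy and the median of how far the bonds have come at its saddle points: 86 steps of the kind a gas-phase insertion of a singlet carbene into the O-H bond of a single alcohol molecule: -65.5 kcal/mol, 48%; this step's own class, 72 steps: -27.9 kcal/mol, 30%; 133 steps of the kind an uncatalysed transfer of two hydrogens from an alcohol to a carbonyl group: +6.0 kcal/mol, 51%. A next step of this step's class has 3 points to allow for around the class's median: eight of ten or more of its steps keep within that. On the same geometries the more reliable ωB97M-V/def2-TZVP gives this step a reaction energy of -35.7 kcal/mol. At ωB97M-V/def2-TZVP the median reaction energy for this step's class would be about -38 kcal/mol in place of -27.9 kcal/mol.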